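Two molecules meet here. The azide `C[Si](C)(C)[N:3]=[N+:8]=[N-:4]` carries a trimethylsilyl group on N3; N8 is the middle nitrogen of the chain, drawn with a positive formal charge, and N4 is the free end, drawn with a negative one. The alkene `C/[CH:7]=[CH:6]/C#N` has a cyano group on C6 and a methyl group on C7, placed trans across the double bond. The three nitrogens and the two alkene carbons can close to a ring of five atoms, and the two ends of the azide are unlike, as are the two ends of the alkene. Two orientations are therefore open.

On the path called cyano-bearing carbon at substituted nitrogen, the bonds N3-C6 and N4-C7 form, which gives `C[C@H:7]1[N:4]=[N:8][N:3]([Si](C)(C)C)[C@@H:6]1C#N`; the cyano group then stands on the ring carbon next to the silylated nitrogen. On the path called cyano-bearing carbon at terminal nitrogen, the bonds N3-C7 and N4-C6 form, which gives `C[C@@H:7]1[C@@H:6](C#N)[N:4]=[N:8][N:3]1[Si](C)(C)C`; here the methyl group stands next to the silylated nitrogen. In both products the alkene double bond has become a single bond of the ring, and the ring keeps one nitrogen-nitrogen double bond, N8-N4.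

What would one expect from the structures alone? The forecaster reasoned that the filled orbital of the azide and the empty orbital of the alkene should be the controlling pair. It mistakenly thought that the filled orbital would weigh most on N4, the nitrogen away from silicon, whereas in an azide that orbital weighs most on the substituted nitrogen, here N3. It reasoned that the empty orbital would weigh most on C7, the carbon at the far end from the cyano group. On that mistaken premise about the azide, pairing the large weights should join N4 to C7 and N3 to C6. The forecaster argued that the slender cyano group would also sit more comfortably beside the silyl group than the methyl group would. The forecaster expected that the path with the cyano-bearing carbon at the substituted nitrogen would have the lower barrier.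

For the energies, what follows is electronic energy at ωB97M-V/def2-TZVP on geometries from B3LYP-D3(BJ)/def2-SVP in the gas phase wherever nothing else is named, with each barrier counted from the separated molecules. On the two barriers, the blind forecast that the cyano-bearing carbon at substituted nitrogen path would have the lower barrier does not hold: the barrier in electronic energy above the separated molecules at ωB97M-V/def2-TZVP//B3LYP-D3(BJ)/def2-SVP in the gas phase on the cyano-bearing carbon at terminal nitrogen path, 21.3 kcal/mol, and that on the cyano-bearing carbon at substituted nitrogen path, 21.5 kcal/mol, are about the same.

Each path can now be followed to its saddle point, where the reacting atoms form a ring of five atoms. The optimised structure of the first orientation shows lengths of 2.11 Å for N3-C6 and 1.99 Å for N4-C7 at the transition state of the cyano-bearing carbon at substituted nitrogen path. How far have these bonds come? As a convention, the bond orders are of Wiberg's kind, in the IAO basis, at B3LYP-D3(BJ)/def2-SVP. By that count N3-C6 stands at 37% of its change in bond order at the transition state of the cyano-bearing carbon at substituted nitrogen path, and N4-C7 stands at 47% of its change in bond order. The second orientation has lengths of 2.00 Å for N3-C7 and 2.19 Å for N4-C6 at the transition state of the cyano-bearing carbon at terminal nitrogen path. There N3-C7 stands at 45% of its change in bond order, while N4-C6 stands at 36% of its change in bond order. As to the place of the saddle point along the way from reactants to product, the transition state is central in both paths.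

The two products can be set side by side as well: the reaction energy in electronic energy between the separate, relaxed molecules of the two sides at ωB97M-V/def2-TZVP//B3LYP-D3(BJ)/def2-SVP in the gas phase on the cyano-bearing carbon at terminal nitrogen path, -19.3 kcal/mol, is higher than that on the cyano-bearing carbon at substituted nitrogen path, -20.8 kcal/mol.

The geometries were optimised with a simpler method, and its own energies give a second view of the fork: the barrier in electronic energy above the separated molecules at B3LYP-D3(BJ)/def2-SVP in the gas phase on the cyano-bearing carbon at terminal nitrogen path, 16.2 kcal/mol, and that on the cyano-bearing carbon at substituted nitrogen path, 15.5 kcal/mol, are about the same.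

Back at the energies used throughout, the barrier in electronic energy above the separated molecules at ωB97M-V/def2-TZVP//B3LYP-D3(BJ)/def2-SVP in the gas phase of the cyano-bearing carbon at substituted nitrogen path and that of the cyano-bearing carbon at terminal nitrogen path lie 0.2 kcal/mol apart, which counts as about the same. In the calculation, the cyano-bearing carbon at terminal nitrogen path and the cyano-bearing carbon at substituted nitrogen path lie too close to name a winner.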